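How high is the barrier of the step `c1ccc([CH:3]=[N+:5]=[N-:8])cc1.C[C:4]#[C:9]CO>>C[C:4]1=[C:9](CO)[N:8]=[N:5][C@H:3]1c1ccccc1`, and what does that number depend on?

Two bonds have to be made: C3-C4 and N8-C9. No bond is drawn as broken outright. C3-N5 drops to a single bond, and C4-C9 goes from a triple to a double bond. C3 is the diazo carbon and bears the phenyl ring, N8 is the terminal nitrogen of the diazo group, and N5 stands between them. The diazo group carries formal charges, plus on N5 and minus on N8, and the product carries none. The alkyne has different groups on its two carbons, so the pairing matters: as drawn, C3 meets C4, the carbon with the methyl group, and N8 meets C9, the carbon with the hydroxymethyl group. C3 keeps its hydrogen and its phenyl ring and becomes a stereocentre. The product `CC1=C(CO)N=N[C@H]1c1ccccc1` has a ring of five atoms.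

As drawn, from left to right, this step is a 1,3-dipolar cycloaddition of a diazo compound to an alkyne.

Three things stay open. How high does the saddle point stand above the two starting molecules? How does that height respond when other functionals and basis sets are applied to the same structures? What does a continuum solvent do to it?

To fix terms, the setting, unless another is named: electronic energy, ωB97M-V/def2-TZVP//B3LYP-D3(BJ)/def2-SVP, the gas phase, with a barrier measured from the separated molecules. The climb to the saddle point comes out as a barrier of 16.4 kcal/mol in electronic energy above the separated molecules at ωB97M-V/def2-TZVP//B3LYP-D3(BJ)/def2-SVP in the gas phase.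

Now the level of theory, on unchanged geometries. Keeping the structures of the saddle point and of the minima on both sides as B3LYP-D3(BJ)/def2-SVP gave them, the barrier in electronic energy above the separated molecules in the gas phase is 12.4 kcal/mol at B3LYP-D3(BJ)/def2-SVP, 16.0 kcal/mol at M06-2X/6-311+G(d,p), 16.6 kcal/mol at ωB97X-D/6-311+G(d,p), 18.9 kcal/mol at ωB97X-D/def2-TZVP and 16.4 kcal/mol at ωB97M-V/def2-TZVP. The same values can also be read as shifts from the level that supplied the structures. For the first comparison, in electronic energy in the gas phase, the change from B3LYP-D3(BJ)/def2-SVP to M06-2X/6-311+G(d,p)//B3LYP-D3(BJ)/def2-SVP raises the barrier, counted from the separated molecules, by 3.6 kcal/mol. For the second, in electronic energy in the gas phase, the change from B3LYP-D3(BJ)/def2-SVP to ωB97X-D/6-311+G(d,p)//B3LYP-D3(BJ)/def2-SVP raises the barrier, counted from the separated molecules, by 4.2 kcal/mol. For the third, in electronic energy in the gas phase, the change from B3LYP-D3(BJ)/def2-SVP to ωB97X-D/def2-TZVP//B3LYP-D3(BJ)/def2-SVP raises the barrier, counted from the separated molecules, by 6.5 kcal/mol.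

Solvent enters last. In the first continuum treatment, the barrier, counted from the separated molecules, rises by 2.4 kcal/mol on the way from the gas phase into a conductor-like polarizable continuum model of acetonitrile, at B3LYP-D3(BJ)/def2-SVP, in electronic energy. With a second model of the same solvent, the barrier, counted from the separated molecules, rises by 2.3 kcal/mol on the way from the gas phase into the SMD (solvation model based on density) continuum model of acetonitrile, at B3LYP-D3(BJ)/def2-SVP, in electronic energy. Turning to another solvent, the barrier, counted from the separated molecules, rises by 1.4 kcal/mol on the way from the gas phase into a conductor-like polarizable continuum model of toluene, at B3LYP-D3(BJ)/def2-SVP, in electronic energy. With its second model, the barrier, counted from the separated molecules, rises by 1.4 kcal/mol on the way from the gas phase into the SMD (solvation model based on density) continuum model of toluene, at B3LYP-D3(BJ)/def2-SVP, in electronic energy.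

Where does the step lead? The step shows a reaction energy of -40.1 kcal/mol in electronic energy between the minima at the two ends of the path at B3LYP-D3(BJ)/def2-SVP in the gas phase. The calculation gives a reaction energy of -48.1 kcal/mol in electronic energy between the minima at the two ends of the path at ωB97M-V/def2-TZVP//B3LYP-D3(BJ)/def2-SVP in the gas phase.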